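In `[H]/N=C/[C:7](O)=[CH:4]\[O:1][CH:6]=C>>[H]/N=C/[C:7](O)([CH:6]=C)[CH:4]=[O:1]`, the bond to make is C7-C6 and the bond to break is C6-O1. A carbon-carbon bond forms, a carbon-oxygen bond breaks, a carbon-oxygen single bond becomes a double bond and a carbon-carbon double bond becomes a single bond: this step and the other members of its class, steps that start from one molecule, taken from a public data set and computed anew, share this pattern of bonds. The sorting looks at the changing bonds and at which of them share an atom, at nothing beyond in the molecule; the members hold up to 10 non-hydrogen atoms.

What does the reactant hold at these atoms? O1 is an ether oxygen that joins two alkene carbons, C4 and C6. C6 carries one hydrogen and a terminal methylene group, the two carbons making up a vinyl group. C4 carries one hydrogen and stands in a double bond to C7. C7 bears a hydroxyl group and the carbon of an imine whose nitrogen holds one hydrogen.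

How do the reacting atoms connect? The vinyl group passes from O1 to C7, attached through C6. At the saddle point C7, C4, O1 and C6 form a ring of four atoms. C4-O1 rises to a double bond, and C7-C4 drops to a single bond.

What is new in the product, `[H]/N=C/[C:7](O)([CH:6]=C)[CH:4]=[O:1]`? C7 is now a carbon with four bonds to four different groups: the hydroxyl group, the imine carbon, the vinyl group and a formyl group. C4 and O1 make up that formyl group, with C4 as an aldehyde carbon bearing its one hydrogen.

Both barriers are electronic energies in the gas phase, counted from the minimum at the reactant end of the path, on geometries from B3LYP-D3(BJ)/def2-SVP. 72.7 kcal/mol at B3LYP/def2-SVP, 70.3 kcal/mol at B3LYP-D3(BJ)/def2-SVP: this step's barrier moves by -2.4 kcal/mol between the two. That move has a median of -0.6 kcal/mol in its class (82 steps computed alike) and runs from -1.8 kcal/mol to -0.1 kcal/mol in eight of ten: this step lies under the lower end of that span. Here the allowance outweighs the class's median move, -0.6 kcal/mol; for a next step computed alike expect the barrier at B3LYP-D3(BJ)/def2-SVP within 1.2 kcal/mol of its barrier at B3LYP/def2-SVP plus the class's median: the sum lay that near in eight of ten or more of the steps counted. With nothing added this step's barriers at B3LYP/def2-SVP and at B3LYP-D3(BJ)/def2-SVP lie 2.4 kcal/mol apart; with the median added the sum reads 72.1 kcal/mol and misses by 1.8 kcal/mol: outside the allowance. The 82 steps counted include this step.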